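`[CoH:4]<-1(<-[C-]#[O+])(<-[P:5](c2ccccc2)(c2ccccc2)c2ccccc2)(<-[CH:3](=[CH2:1]1)Cn1ccc(N2C[C@H](CNC)OC2=O)c1)<-[C-]#[O+]`

The organic partner is an allyl group on the nitrogen of a pyrrole ring, and its alkene sits side-on on Co4 through C1 and C3. The same pyrrole carries, on a ring carbon, the nitrogen of an oxazolidinone ring, whose ring carbon bears a methylaminomethyl group at the far end of the molecule.

`[CoH:4]<-1(<-[C-]#[O+])(<-[P:5](c2ccccc2)(c2ccccc2)c2ccccc2)(<-[CH:3](=[CH2:1]1)Cn1ccc(N2C[C@H](CNC)OC2=O)c1)<-[C-]#[O+]>>[Co:4](<-[P:5](c1ccccc1)(c1ccccc1)c1ccccc1)(<-[C-]#[O+])(<-[C-]#[O+])[C@@H:3]([CH3:1])Cn1ccc(c1)N1C(O[C@@H](CNC)C1)=O`

What happens here is an insertion of an alkene into a cobalt-hydrogen bond that gives the branched alkyl. In the starting complex Co4 holds triphenylphosphine and two carbon monoxide ligands, and H4 sits on the metal as a hydride. In the drawn end the same ligands remain on Co4, C3 has become a stereocentre carrying the metal, the methylene link to the pyrrole nitrogen and a new methyl group, and C1 is the carbon of that methyl group. A neural network potential named OrbMol v2 supplied both geometries and energies; OrbMol v2 was fitted to ωB97M-V/def2-TZVPD, and a small network taught at this level on similar steps corrected energies and geometries alike.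

The drawing leaves several matters open. What happens to the bonds around the moving hydrogen? C1-H4 forms while Co4-H4 and Co4-C1 turn into an agostic contact. What does the metal keep of the new methyl group? At the end H4 and C1 are held by Co4 in an agostic contact, which the drawing does not show. How does the alkene lie against the bond it enters? The alkene starts turned across the bond from Co4 to H4 and has not fully lined up at the saddle point. Where does the phosphine stand relative to the hydride? On Co4, P5 starts opposite H4, and at the end it stands beside H4. Which spin state does the complex take? All three points were treated with paired spins, as a singlet.

The shape can now be followed through the three points, beginning with the hydrogen. In the reactant form Co4-H4 is 1.46 Å, at the transition state 1.48 Å, in the product form 1.75 Å. C1-H4 passes from 1.59 Å at the saddle to 1.16 Å in the product form. At the transition state Co4-C1 is 2.07 Å; it is 2.06 Å in the reactant form and 2.20 Å in the product form. The former alkene carbons come next. Co4-C3 is 2.04 Å in the transition state and 1.96 Å in the product form, and C3-C1 measures 1.42 Å at the saddle point, against 1.39 Å in the reactant form and 1.50 Å in the product form. The angles at the saddle point complete the picture of the four atoms Co4, C3, C1 and H4. At the transition state the angle C3-Co4-H4 comes to 82°, and the angle Co4-H4-C1 is 84° at the saddle.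

The energies come last. Energies are gas-phase electronic energy, measured from the starting form. The path crosses a saddle point 10.3 kcal/mol above the start. The barrier rests on one starting conformer. The end lies at 0.3 kcal/mol against the start, which counts as level.

Three questions remain for a careful reader. Were other arrangements of the complex examined? Forms with the ligands rearranged were not computed. Does the pyrrole or the amine side chain enter the picture? No other reactive group of the molecule was tried. What of the energies themselves? Zero-point energy is left out of the electronic energies, and a hydrogen moves in this step. The drawing fixed which carbon ends on cobalt, and the calculation did not choose it.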